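The bonds to be made and broken in `C[C:6]([CH3:8])=[CH:3][C-:9](C)[N+:2]#[C:10]c1ccc(F)cc1>>C[C:6](=[CH2:8])/[CH:3]=[C:9](C)\[N:2]=[CH:10]\c1ccc(F)cc1` are H8-C10, new on the product side, and H8-C8, gone from it. The step drawn here, read from left to right, is a [1,6] shift of hydrogen from a methyl group, cis to the dipole on the far carbon of the vinyl group, to the nitrile carbon of a C-vinyl nitrile ylide, giving a 2-azatriene. On the left stands the nitrile ylide, a neutral molecule drawn with two formal charges: a plus on N2 and a minus on C9. N2 is triply bonded to C10, the nitrile carbon, which carries a para-fluorophenyl group and, on this side, no hydrogen. C9 bears a methyl group, and the vinyl group runs from C9 through C3 to C6, with a double bond between C3 and C6. C6 carries two methyl groups, and C8, the carbon of one of them, holds H8. The carbon that gives up H8 and the carbon that takes it up are the two ends of a six-atom chain: C8, C6, C3, C9, N2, C10. On the right stands the azatriene, a neutral molecule with no formal charge on any atom. Its carbon C10 holds the former H8 beside the para-fluorophenyl group, and the carbon-nitrogen triple bond of the ylide is drawn there as a double bond. C8, a methyl carbon on the left, is a methylene end on the right: C8-C6 rises to a double bond. C3-C9 rises to a double bond as well, and C6-C3 drops to a single bond. For both reaction energies the reactant side's energy is taken off the product side's: a difference between the reactant and the product, each at its lowest located minimum; the class is one in which one molecule becomes another; the level is B3LYP-D3(BJ)/def2-SVP in the gas phase, for geometries and harmonic frequencies too; each species counts as an ideal gas at 1 atm, 298.15 K; what is called the entropy term is minus the temperature times the change of entropy: plus where entropy is lost, minus where it is gained. For this step the calculation gives a reaction energy of -25.0 kcal/mol in electronic energy and of -22.0 kcal/mol in free energy: its correction is +3.0 kcal/mol. Of this correction +0.7 kcal/mol is zero-point energy and thermal enthalpy and +2.3 kcal/mol the entropy term. Leaving the class aside and counting all 17,607 computed steps in which one molecule becomes another, none larger than 26 non-hydrogen atoms, +0.1 kcal/mol is the median correction, and from -1.6 kcal/mol to +3.1 kcal/mol lie four in five; so the rule by the count of molecules reads, for a step of no known class: its electronic reaction energy unchanged, with 3.0 kcal/mol as the margin. Among 166 counted steps of this class the median correction is +2.2 kcal/mol; +1.3 kcal/mol to +3.2 kcal/mol holds four in five; this step lies inside that range. The class's own rule puts the reaction energy in free energy of a further step of the class at its electronic reaction energy plus 2.2 kcal/mol, margin 1.0 kcal/mol, which is that range's greatest distance from the median and holds at least four in five of the counted corrections; such a margin covers the correction alone and says nothing of how accurate either reaction energy is. On this step the rule by the count of molecules adds nothing: -25.0 kcal/mol against -22.0 kcal/mol computed, 3.0 kcal/mol apart, inside the count's margin of 3.0 kcal/mol. With the class's median instead, -25.0 kcal/mol plus 2.2 kcal/mol makes -22.8 kcal/mol, 0.8 kcal/mol away from the computed -22.0 kcal/mol, inside the class's margin of 1.0 kcal/mol; of the two the class's rule lands nearer.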